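Notes to self on this one. The forecaster had the structures, the bonds that change, the level, the medium and the question, and it had no number from the calculation. So everything it said came from drawings. Here is the step as drawn: `c1c(C(F)(F)F)ccc2[C@](C(=O)Nc12)(O)c1[c:8]([O:7][CH2:9][CH:11]=[CH2:6])[cH:10][cH:1][cH:2]c1>>C1[CH:2]=[CH:1][C@H:10]([CH2:6][CH:11]=[CH2:9])[C:8](C=1[C@]1(O)C(Nc2c1ccc(C(F)(F)F)c2)=O)=[O:7]`. The reaction is the Claisen rearrangement of an allyl aryl ether.

Reading the reactant: O7 joins C8 of the aryl ring to the allyl chain through C9, and C9, C11 and C6 make up that chain with its double bond at C6-C11. C10 is the ring carbon beside C8 that bears hydrogen. The ring carbon on the other side of C8 carries the ring system with the hydroxyl group, and the trifluoromethyl group sits on the far part of that system. Reading the product: C9-O7 breaks and C6-C10 forms. O7-C8 becomes double, and C11-C9 becomes double while C6-C11 becomes single. Inside the ring, C8-C10 and C10-C1 drop to single bonds, and C1-C2 turns into a double bond.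

The forecaster reasoned that the step would have to pay for losing the aromatic ring. It judged that this cost would show in the barrier. The forecaster judged that the large substituent would have little effect on bond formation. It reasoned that any net effect of the hydroxyl group would be modest. The forecaster assumed that the method behind the numbers would give slightly high barriers for this type of reaction, and it judged that this should push its figure up.

For the transition state the forecaster pictured a loose and somewhat dissociative structure. It expected the carbon-oxygen bond to be stretched well out. It expected C6-C10 to be long too, because attack on an aromatic carbon should be reluctant and the two allyl termini should be loosely held.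

Now the calculation. Both energies and geometries stem from the neural network potential OrbMol v2. The zero is the path's first minimum, in gas-phase electronic energy.

How high is the step? The computation shows a barrier that comes to 35.4 kcal/mol, and the blind guess of 38.0 kcal/mol for the barrier came out 2.6 kcal/mol too high. For the step overall there is a reaction energy of 6.6 kcal/mol from the first minimum to the last. A single initial conformer lies behind the barrier.

Next, the bonds at the transition state. GFN2-xTB provided the bond orders, of Wiberg's kind. Inside the ring the structure has a C8-C10 bond order of 1.20 at the saddle, a C10-C1 bond order of 1.27 and a C1-C2 bond order of 1.59. Around O7 and the allyl chain it has an O7-C8 bond order of 1.41, a C11-C9 bond order of 1.47 and a C6-C11 bond order of 1.47. The two bonds that form and break come with a C6-C10 bond order of 0.34 and a C9-O7 bond order of 0.33.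

Last, the lengths. On the forming side, the product has C6-C10 at 1.56 Å at the product end of the path. The saddle point has C6-C10 of length 2.17 Å at the saddle point, and the forecast of 2.30 Å for C6-C10 proved 0.13 Å too long. On the breaking side, the reactant has C9-O7 at 1.43 Å at the start of the path. The saddle point has C9-O7 of length 2.07 Å in the transition state, and the guess of 2.18 Å for C9-O7 proved 0.11 Å too long. The potential aims to copy ωB97M-V with def2-TZVPD. A correction fitted to DFT on related steps lowered the energy of the saddle point by three tenths of a kcal/mol.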